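In `COC[C:7]#[N+:4][S-:6].C1COC([C:1]#[N:3])O1>>COC[c:7]1[n:4][s:6][c:1](C2OCCO2)[n:3]1` the bonds to make are C7-N3 and S6-C1, and the drawing has none to break. Reading the left side atom by atom helps. The first molecule, `COC[C:7]#[N+:4][S-:6]`, carries the chain C7, N4, S6, with a triple bond between C7 and N4, a formal plus on N4 and a formal minus on S6. The second, `C1COC([C:1]#[N:3])O1`, carries a cyano group, C1 triple-bonded to N3, and C1 is also bonded to the group that holds the two ring oxygens. C7 and S6 are the two ends of the chain, and C1 and N3 are the two ends of the cyano group, so the ends pair off: C7 with N3, S6 with C1. The new ring in `COC[c:7]1[n:4][s:6][c:1](C2OCCO2)[n:3]1` has five members: one sulfur, two nitrogens and two carbons. C7-N4 and N3-C1 are drawn as triple bonds on the left, and both stand inside that ring on the right.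

All five members share this partner and this ring closure. What differs is the group on C7, and it sits directly on a reacting atom. In every member the atom bonded to C7 is a carbon, so the useful thing to note is what that carbon carries.

Three members carry a heteroatom on that carbon. In `COC[C:7]#[N+:4][S-:6]` it is a methylene with one oxygen, the methoxy oxygen. In `[S-:6][N+:4]#[C:7]C1OCCO1` it is a ring carbon with two oxygens, and here the group on C7 is the very group that the partner has on C1, so `C1COC(c2nsc(C3OCCO3)n2)O1` bears the same group on both ring carbons. In `FC(F)(F)C#[N+][S-]` it is a carbon with three fluorines and no hydrogen.

The other two members have a plain methylene on C7. In `CCCC#[N+][S-]` that methylene leads to a second methylene and then a methyl end. In `COC(=O)CC#[N+][S-]` it leads to the carbonyl carbon of the ester group, and the oxygens sit on that next carbon out.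

So there are three questions for these notes. How high is the barrier for each group? Which other quantity changes from member to member? And how do the two forming bonds share the change?

Before any energy, the convention: the setting, unless another is named: electronic energy, ωB97M-V/def2-TZVP//B3LYP-D3(BJ)/def2-SVP, the gas phase, with a barrier measured from the separated molecules.

I'll take the members in the groups just drawn, starting with the two groups that have oxygen on the carbon next to C7. In the calculation, the barrier in electronic energy above the separated molecules at ωB97M-V/def2-TZVP//B3LYP-D3(BJ)/def2-SVP in the gas phase for the 1,3-dioxolan-2-yl member, 2.3 kcal/mol, is lower than that for the methoxymethyl member, 3.7 kcal/mol.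

Now the two groups with a plain methylene on C7. Here, the barrier in electronic energy above the separated molecules at ωB97M-V/def2-TZVP//B3LYP-D3(BJ)/def2-SVP in the gas phase for the propyl member, 4.3 kcal/mol, and that for the (methoxycarbonyl)methyl member, 3.3 kcal/mol, are about the same.

That leaves the group with the three fluorines, which comes out with a 3.9 kcal/mol barrier in electronic energy above the separated molecules at ωB97M-V/def2-TZVP//B3LYP-D3(BJ)/def2-SVP in the gas phase for the trifluoromethyl member. All five lie within a range of 2.0 kcal/mol between the lowest and the highest value of the barrier in electronic energy above the separated molecules at ωB97M-V/def2-TZVP//B3LYP-D3(BJ)/def2-SVP in the gas phase in the series.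

Next quantity: how much energy does each ring closure release? Every product holds the same new ring and the same group on C1, and the drawings differ at one position alone. In rising order of the reaction energy in electronic energy between the separate, relaxed molecules of the two sides at ωB97M-V/def2-TZVP//B3LYP-D3(BJ)/def2-SVP in the gas phase: the trifluoromethyl member, -69.5 kcal/mol; the 1,3-dioxolan-2-yl member, -63.6 kcal/mol, and the (methoxycarbonyl)methyl member, -63.0 kcal/mol, about the same; the methoxymethyl member, -60.5 kcal/mol; the propyl member, -58.8 kcal/mol.

Now the geometry of the saddle point, one distance at a time. How far apart are the two atoms of the carbon-nitrogen contact when the two molecules reach it? In rising order of the length of C7-N3 at the transition state: the trifluoromethyl member, 2.15 Å, and the (methoxycarbonyl)methyl member, 2.17 Å, and the methoxymethyl member, 2.18 Å, and the propyl member, 2.18 Å, about the same; the 1,3-dioxolan-2-yl member, 2.22 Å.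

And the sulfur-carbon contact in the same structures? The optimised structures have an S6-C1 distance of 2.51 Å at the transition state of the propyl member, an S6-C1 distance of 2.53 Å at the transition state of the methoxymethyl member and an S6-C1 distance of 2.53 Å at the transition state of the 1,3-dioxolan-2-yl member. The remaining two have an S6-C1 distance of 2.56 Å at the transition state of the (methoxycarbonyl)methyl member and an S6-C1 distance of 2.71 Å at the transition state of the trifluoromethyl member.

Distances alone leave the third question open, and for that I need bond orders. A note on what they are: the bond orders are of Wiberg's kind, in the IAO basis, at B3LYP-D3(BJ)/def2-SVP.

Where on the path does the saddle point lie? The transition state is early in all five members.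

How much of the change is done there, member by member? Taking the plain methylene groups, the two forming bonds have made 22% of their change in bond order on average at the transition state of the propyl member, and the two forming bonds have made 20% of their change in bond order on average at the transition state of the (methoxycarbonyl)methyl member. Among the oxygen groups, the two forming bonds have made 21% of their change in bond order on average at the transition state of the methoxymethyl member, and the two forming bonds have made 20% of their change in bond order on average at the transition state of the 1,3-dioxolan-2-yl member. For the fluorine group, the two forming bonds have made 17% of their change in bond order on average at the transition state of the trifluoromethyl member.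

How evenly do the two new bonds share that change? The calculation has a synchronicity of 0.89 at the transition state of the propyl member and a synchronicity of 0.91 at the transition state of the (methoxycarbonyl)methyl member. Next come a synchronicity of 0.91 at the transition state of the methoxymethyl member and a synchronicity of 0.88 at the transition state of the 1,3-dioxolan-2-yl member. The fluorine group has a synchronicity of 0.96 at the transition state of the trifluoromethyl member, and at the transition state of the trifluoromethyl member, C7-N3 and S6-C1 are about equally far along.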